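Question: in the step `C[N-:5][N+:2]#[C:7]C(F)(F)F.C[C:8]#[C:4]CO>>C[n:5]1[n:2][c:7](C(F)(F)F)[c:4](CO)[c:8]1C`, which bonds change between which atoms, and how high is its barrier?

Answer: C7-C4 and N5-C8 have to be made, and no bond has to be broken outright. As drawn, from left to right, this step is a 1,3-dipolar cycloaddition of a nitrile imine to an alkyne. In the left-hand molecule, N5 carries a methyl group and the formal negative charge, N2 carries the formal positive charge and a triple bond to C7, and C7 carries a trifluoromethyl group. The right-hand molecule is an alkyne whose triple bond joins C8, bearing a methyl group, to C4, bearing a hydroxymethyl group. The new bond C7-C4 links the carbon with the trifluoromethyl group to the carbon with the hydroxymethyl group, and the new bond N5-C8 links the two atoms that carry methyl groups. The two triple bonds give way to ring bonds of a new pyrazole ring, N5, N2, C7, C4, C8, in which both formal charges are gone and N2 alone bears no substituent. Barriers from the separated molecules, in electronic energy, in the gas phase, on geometries optimised at B3LYP-D3(BJ)/def2-SVP. From M06-2X/def2-TZVP to ωB97M-V/def2-TZVP this step's barrier goes from 10.2 kcal/mol to 8.5 kcal/mol: by -1.7 kcal/mol. In its class, 112 steps computed alike, the same change comes to -1.5 kcal/mol in the median and to between -2.1 kcal/mol and -1.1 kcal/mol in eight of ten: this step lies inside that span. For a next step computed alike expect the barrier at ωB97M-V/def2-TZVP within 0.6 kcal/mol of its barrier at M06-2X/def2-TZVP plus the class's median: of the steps counted, eight of ten or more bear that out. This step's own barriers, 10.2 kcal/mol at M06-2X/def2-TZVP and 8.5 kcal/mol at ωB97M-V/def2-TZVP, differ by 1.7 kcal/mol; once the median is added the distance is 0.2 kcal/mol (the sum: 8.7 kcal/mol): within the allowance. This step belongs to the 112 steps counted.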